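The first thing the forecaster thought on seeing `C([CH2:2][NH:3]c1c2c(cccc2C)nc(n1)N)CC.c12c(C(=O)[N:9]([O:5])C2=O)cccc1>>c1(N)nc(c2c(cccc2C)n1)[NH:3][CH:2]CCC.c1cc2c(C(=O)[N:9]([OH:5])C2=O)cc1` was that H2 should move nearly in line from C2 to the oxyl oxygen O5. Read left to right, the step is a hydrogen atom transfer to the phthalimide N-oxyl radical. The forecaster was given the structures, the changing bonds, the method and what was asked, but no number.

The forecaster reasoned that the lone pair on N3 could stabilise the developing radical at C2 through three-electron overlap. It thought that this lone pair would be partly delocalised into the quinazoline ring, which should make the stabilisation weaker than in a simple alkylamine. The forecaster concluded that C2-H2 should be weakened to a strength close to that of the oxygen-hydrogen bond gained by the imide. The step was expected to be roughly thermoneutral.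

The forecaster expected polar effects to help, since the two carbonyl groups of the imide should make the oxyl oxygen strongly electron-seeking and the carbon next to N3 should be a good donor site. Charge-transfer character was expected at the saddle point. The forecaster reasoned that part of the attraction between the bound partners would have to be given up to reach the transfer geometry. It concluded that these effects could be weighed into one figure for the barrier.

For a near-thermoneutral transfer the forecaster expected a transition state near the midpoint in bond order. It reasoned that the oxygen-hydrogen bond should be intrinsically shorter than the carbon-hydrogen bond, and it guessed a length for each of the two on that ground.

The drawn structures fix the atoms in question. C2 is the carbon of the butyl chain bonded to N3, and O5 is bonded to N9 of the imide. In the reactants H2 is bonded to C2; in the products it is bonded to O5.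

The origin of both geometries and energies is OrbMol v2, a neural network potential. The potential approximates ωB97M-V/def2-TZVPD. Electronic energies were corrected by a small network trained on similar steps at the potential's target DFT level. Throughout, the measure is gas-phase electronic energy, from the complex of the two partners. For the step itself the calculation gives a barrier that comes to 21.7 kcal/mol. The blind forecast of 12.0 kcal/mol for the barrier lay 9.7 kcal/mol too low. Beside the barrier stands an 11.7 kcal/mol reaction energy from start to end of the path, the products lying together as one complex. At this level, and from complex to complex, the step is more uphill than the roughly thermoneutral one that was forecast. Just one starting arrangement and conformer of the partners was followed.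

The geometries come next. The link between the butyl chain and the ring's amino nitrogen comes with C2-N3 at 1.46 Å at the reactant end, C2-N3 at 1.41 Å at the transition state and C2-N3 at 1.38 Å at the end of the path. On the imide the computed structures have N9-O5 measuring 1.25 Å at the reactant end of the path, N9-O5 at 1.32 Å at the transition state and N9-O5 at 1.36 Å at the end of the path.

The bond that breaks shows C2-H2 measuring 1.09 Å in the path's first minimum and C2-H2 at 1.30 Å in the transition state. The forecast of 1.29 Å for C2-H2 proved 0.01 Å too short. The bond that forms shows an H2-O5 length of 0.98 Å in the path's last minimum and H2-O5 at 1.25 Å at the saddle. The guess of 1.21 Å for H2-O5 came out 0.04 Å too short. Electronic energies contain no zero-point energy, and a hydrogen moves in this step.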